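The reactant `[H]/N=[C:7]([C:4](N)=O)/[C:6](O)=[CH:9]/N` carries four labelled carbons. C7 is the carbon of an imine and is bonded both to C4, the carbon of a primary amide group, and to C6. C6 bears a hydroxy group and is drawn with a double bond to C9, which holds an amino group and one hydrogen. In the product `N=[C:7]=[C:6](O)[CH:9](N)[C:4](N)=O` the amide carbon stands on C9. As drawn, C4-C7 breaks and C4-C9 forms. C6-C9 drops to a single bond, and C6-C7 rises to a double bond, so that C7 is doubly bonded to nitrogen on one side and to C6 on the other. With C4, C7, C6 and C9 all involved, the reacting atoms form a ring of four atoms at the transition state.

What would one expect from these structures alone? The forecaster reasoned that the amide carbon would have no easy way to bridge both ends of the three-carbon chain at once. It reasoned that C9 could not accept a new bond while its double bond to C6 was intact and C4 was still anchored to C7, so that the cleavage should come before the closure. The forecaster expected a single saddle all the same, with no resting intermediate on the way. The forecaster thought that the product would be the costlier structure, and it therefore expected the transition state to be late. For the barrier it guessed a high value, which it argued from the disfavoured kind of shift, the poor bridging and the costly product.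

The path can now be followed from the reactant end. Two conventions apply: what follows is electronic energy at B3LYP-D3(BJ)/def2-SVP in the gas phase wherever nothing else is named, with each barrier counted from the minimum at the reactant end of the path, and bond orders are Wiberg bond orders in the IAO basis. The place to look is the amide carbon, with its old partner C7 on one side and its new partner C9 on the other. Where the stretch opens, at 2% of the stretch of the path in which the bonds change the electronic energy at B3LYP-D3(BJ)/def2-SVP in the gas phase is 41.3 kcal/mol above the minimum at the reactant end of the path, with C4-C9 at 2.39 Å (bond order 0.03), C4-C7 at 1.61 Å (0.87). The next thing to look at is the same pair of distances close to the top of the profile, where at 51% of that stretch the energy is 80.1 kcal/mol, with C4-C9 at 2.07 Å (bond order 0.37), C4-C7 at 2.03 Å (0.39). The location of the saddle point is given directly: the transition state comes at 52% of the stretch of the path in which the bonds change. On that question of position, the blind forecast that the transition state would be late does not hold: judged by how far the bond changes have come, the transition state is central. Regarding the sequence of the two bonds to C4, the forecast that C4-C7 would change before C4-C9 along the path has the numbers leaning in its favour: the changes in bond order put C4-C7 ahead, though the lead is not wide enough on every measure for a firm call. The forecast that the path would run in one stage holds: the path has a single stage.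

How high is the top? The profile culminates in a barrier of 80.2 kcal/mol in electronic energy above the minimum at the reactant end of the path at B3LYP-D3(BJ)/def2-SVP in the gas phase. A single-point energy on the same geometries yields a barrier of 81.9 kcal/mol in electronic energy above the minimum at the reactant end of the path at ωB97M-V/def2-TZVP//B3LYP-D3(BJ)/def2-SVP in the gas phase. For the height, the blind forecast of 42.0 kcal/mol for the barrier in electronic energy above the minimum at the reactant end of the path at B3LYP-D3(BJ)/def2-SVP in the gas phase was 38.2 kcal/mol too low.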